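The reaction `O=[CH:1][C:6](=O)/[CH:4]=[CH:9]/O>>O=[CH:1][C@H:9](O)[CH:4]=[C:6]=O` starts from `O=[CH:1][C:6](=O)/[CH:4]=[CH:9]/O`. As drawn, C1 is the carbon of a formyl group and is bonded to the ketone carbon C6. C6 is joined to C4, and C4 is joined by a double bond to C9, which bears a hydroxyl group. In `O=[C:6]=[CH:4][C@@H:9](O)[CH:1]=O` the formyl group sits on C9, next to that hydroxyl group, and C6 has become the central carbon of a ketene. The bond C1-C9 forms and the bond C6-C1 breaks. The bond C6-C4 rises to a double bond, and the bond C9-C4 drops to a single bond. The four carbons C1, C6, C4 and C9 make up the ring of reacting atoms at the transition state.

What would one say from the drawings alone? The forecaster reasoned that a carbon group shifting across a ring this small is intrinsically difficult. It reasoned that the carbonyl of the migrating group could ease the passage somewhat, but it still expected a demanding barrier. The forecaster thought the ketene side would lie above the conjugated reactant, and it therefore expected a late transition state. From that lateness the forecaster inferred that the new contact of C1 with C9 should be established while the old bond to C6 would be only partly stretched. It also expected a single passage over one saddle, with no intermediate on the way.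

Two conventions are needed for following the path: the level is B3LYP-D3(BJ)/def2-SVP in the gas phase and the energies are given in electronic energy, unless something else is named; a barrier is counted from the minimum at the reactant end of the path. In addition, bond orders are Wiberg bond orders in the IAO basis.

The place to look on the reactant side of the saddle is the formyl carbon, caught between its old partner and its new one: 27% into the stretch of the path in which the bonds change, the electronic energy at B3LYP-D3(BJ)/def2-SVP in the gas phase stands at 59.4 kcal/mol above the minimum at the reactant end of the path; C1-C9 is 2.29 Å long (bond order 0.12), C6-C1 is 1.86 Å long (0.63). The summit of the path is a 65.9 kcal/mol barrier in electronic energy above the minimum at the reactant end of the path at B3LYP-D3(BJ)/def2-SVP in the gas phase, and a single-point energy on the same geometries yields a 66.9 kcal/mol barrier in electronic energy above the minimum at the reactant end of the path at ωB97M-V/def2-TZVP//B3LYP-D3(BJ)/def2-SVP in the gas phase. On the height of the summit, the blind forecast of 40.0 kcal/mol for the barrier in electronic energy above the minimum at the reactant end of the path at B3LYP-D3(BJ)/def2-SVP in the gas phase came out 25.9 kcal/mol too low.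

Where along the bond changes does this summit stand? The transition state comes at 42% of the stretch of the path in which the bonds change. Regarding its position, the blind forecast that the transition state would be late does not hold: judged by how far the bond changes have come, the transition state is central.

The next thing to inspect is the same pair of distances at the product end of the stretch, where the formyl group has arrived at the carbon bearing the hydroxyl group: 99% into the stretch of the path in which the bonds change, the electronic energy at B3LYP-D3(BJ)/def2-SVP in the gas phase stands at 27.3 kcal/mol above the minimum at the reactant end of the path; C1-C9 is 1.67 Å long (bond order 0.87), C6-C1 is 2.47 Å long (0.02).

Two questions remain, and both concern the course of the path between these points. For each of the two bonds to C1, the calculation marks a midpoint of change. C6-C1 reaches half of its change at 37% of the stretch of the path in which the bonds change, and C1-C9 reaches half of its change at 52% of that stretch. As to the sequence, the blind forecast that C1-C9 would change before C6-C1 along the path has the numbers leaning against it: they put C6-C1 ahead, though not by enough on every measure for a firm call. The forecast that the path would run in one stage holds: along the path the bonds change in one stage.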